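`CC(C)(C)C[C@:4]1([Br:1])[N:5]=[N:3]1`

The bonds that have to go are C4-N5 and C4-N3, the two links from carbon to nitrogen in `CC(C)(C)C[C@:4]1([Br:1])[N:5]=[N:3]1>>CC(C)(C)C[C:4][Br:1].[N:5]#[N:3]`. As drawn, from left to right, this step is a loss of dinitrogen from a diazirine to a carbene. The reactant is a three-membered ring of C4, N5 and N3, with a double bond between the two nitrogens. C4 is the ring's one carbon, and it carries two groups outside the ring: Br1 and a neopentyl group, joined through its methylene carbon. That methylene carbon links C4 to a quaternary carbon bearing three methyl groups. N5 and N3 carry no substituent. No bond forms between atoms that start apart. The two nitrogens leave as a free molecule of dinitrogen, in which N5-N3 rises to a triple bond. The carbene left behind has two bonds at C4, one to Br1 and one to the methylene carbon. On geometries from B3LYP-D3(BJ)/def2-SVP throughout: electronic energies in the gas phase, with barriers from the reactant at its lowest located minimum. This step's barrier is 37.0 kcal/mol at M06-2X/def2-TZVP and 34.8 kcal/mol at ωB97M-V/def2-TZVP: it moves by -2.2 kcal/mol. The class's own record, 57 steps computed alike: a median move of -2.1 kcal/mol, eight of ten from -2.4 kcal/mol to -1.8 kcal/mol: this step lies inside that span. For a next step computed alike expect the barrier at ωB97M-V/def2-TZVP within 0.3 kcal/mol of its barrier at M06-2X/def2-TZVP plus the class's median: it held in eight of ten or more of these steps. If nothing is added, this step's barrier at M06-2X/def2-TZVP is 2.2 kcal/mol off the one at ωB97M-V/def2-TZVP; the class's median added gives a sum of 34.9 kcal/mol, 0.1 kcal/mol away: within the allowance. This step is not among the 57 steps counted.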